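Which bonds are made and which are broken, named by atom label, in `CS(=O)(=O)[C:1](C)=[CH2:7].C[C:5](=[O:9])[O:2][OH:6]>>CS(=O)(=O)[C@:1]1(C)[CH2:7][O:6]1.C[C:5]([OH:9])=[O:2]`, and where does this step stand in its class?

As drawn, from left to right, this step is an epoxidation of an alkene by a peracid (the Prilezhaev reaction).

Three bonds form, C7-O6, C1-O6 and H6-O9, and two break, O6-H6 and O6-O2. O6 leaves its partner O2 and passes to the alkene, where it closes a three-membered ring of C1, C7 and O6, the epoxide on the product side. H6 leaves O6 and passes to O9, giving the acetic acid on the product side. C7-C1 drops to a single bond. O2-C5 rises to a double bond, and C5-O9 drops to a single bond. The alkene is a propene with a methylsulfonyl group: C1 bears that group through sulfur, along with a methyl group, and C7 is a terminal methylene. The peracid is peracetic acid, in which C5 bears a methyl group, a carbonyl oxygen O9 and the peroxide oxygen O2, and O6 carries H6. In the epoxide, C1 is a stereocentre with four different neighbours, namely sulfur, the methyl carbon, C7 and O6, and it is drawn with one configuration.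

Reaction energies are differences between the separate, relaxed molecules of the two sides; both levels are run on one set of geometries, from B3LYP-D3(BJ)/def2-SVP; the comparison is of electronic energies in the gas phase.

The reaction energy of this step is -48.7 kcal/mol at B3LYP-D3(BJ)/def2-SVP, -45.2 kcal/mol at B3LYP-D3(BJ)/def2-TZVP: the reaction energy shifts by +3.5 kcal/mol.

Over 503 counted steps of this class, the median shift is +2.8 kcal/mol and eight of ten fall between +2.3 kcal/mol and +3.4 kcal/mol; this step is among those counted and lies over that span.

For a further step of this class, add 2.8 kcal/mol to the value at B3LYP-D3(BJ)/def2-SVP, and the result estimates its reaction energy at B3LYP-D3(BJ)/def2-TZVP, with a margin of 0.6 kcal/mol, that span's farthest reach from its median; it is the shift's spread that the margin measures: how near either level comes to the true value is another matter.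

Applied to this step, the rule turns -48.7 kcal/mol into -45.9 kcal/mol (plus 2.8 kcal/mol); at B3LYP-D3(BJ)/def2-TZVP the calculation gives -45.2 kcal/mol, a gap of 0.7 kcal/mol, outside the margin.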